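A: The forecaster could see the structures, the bonds that change, the level and the medium. It could see none of the calculated numbers. The step as drawn is `C1[C@@H:1]2[CH2:7]O[CH2:5][C@H:6]12>>C1[CH:1]=[CH:7]O[CH:5]=[CH:6]1.[H][H]`.

B: Read the drawing for me. What is joined to what?

A: In `[CH2:5]1O[CH2:7][C@H:1]2C[C@@H:6]12` a five-membered ring of C1, C7, the oxygen, C5 and C6 shares the C6-C1 bond with a three-membered ring, whose third atom is a methylene carbon. C7 and C5 flank the oxygen. H7 sits on C7 and H5 on C5.

B: And what has to change?

A: Three bonds break and one forms: C7-H7, C5-H5 and C6-C1 break, and H5-H7 forms. C7-C1 and C6-C5 each rise to a double bond. The product ring is `[CH:6]1=[CH:5]O[CH:7]=[CH:1]C1`, six-membered, with the oxygen opposite the methylene carbon. The two hydrogens leave as `[H][H]`. At the transition state H7, C7, C1, C6, C5 and H5 make up a ring of six reacting atoms.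

B: What did the forecaster make of the cost?

A: The forecaster reasoned that six electrons would reorganize at once and that the shift would be allowed but costly. It argued that two strong carbon-hydrogen bonds would have to be far along in breaking before the new hydrogen-hydrogen contact could pay back. It expected the C6-C1 bond to be easy to cleave and the oxygen lone pairs to stabilize the new double bonds. The forecaster thought the product would offer no large driving force. The forecaster concluded that the costs would outweigh these helps.

B: And the look of the transition state?

A: The forecaster reasoned that C7 and C5 stood in equivalent environments, so the two breaking bonds should have equal lengths. It guessed one stretched length for both. The forecaster expected bond breaking and bond making to be about equally advanced, so the transition state should be central.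

B: Now the calculation. What are the energies counted from?

A: Unless something else is named, an energy here is an electronic energy at ωB97M-V/def2-TZVP on geometries from B3LYP-D3(BJ)/def2-SVP in the gas phase, and a barrier is counted from the minimum at the reactant end of the path. Across the step the calculation has a reaction energy in electronic energy between the minima at the two ends of the path at ωB97M-V/def2-TZVP//B3LYP-D3(BJ)/def2-SVP in the gas phase that comes to 22.5 kcal/mol. For the climb itself it gives a barrier of 83.9 kcal/mol in electronic energy above the minimum at the reactant end of the path at ωB97M-V/def2-TZVP//B3LYP-D3(BJ)/def2-SVP in the gas phase. The blind forecast of 60.0 kcal/mol for the barrier in electronic energy above the minimum at the reactant end of the path at ωB97M-V/def2-TZVP//B3LYP-D3(BJ)/def2-SVP in the gas phase came out 23.9 kcal/mol too low.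

B: Then the two bonds to hydrogen. Where do they stand at the top?

A: On one side of the oxygen the path runs from C5-H5 at 1.11 Å at the reactant end of the path to C5-H5 at 1.82 Å at the transition state. The forecast of 1.45 Å for C5-H5 came out 0.37 Å too short. On the other side it runs from C7-H7 at 1.11 Å at the reactant end of the path to C7-H7 at 1.82 Å at the transition state. The forecast of 1.45 Å for C7-H7 came out 0.37 Å too short.

B: What about the remaining two bonds in that ring of six?

A: The transition state also shows H5-H7 at 0.87 Å, and the product end has H5-H7 at 0.76 Å at the product end of the path. For the ring bond the path runs from C6-C1 at 1.51 Å at the reactant end of the path to C6-C1 at 1.59 Å at the transition state.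

B: How far has each bond come in electronic terms?

A: By bond order is meant the Wiberg bond order in the IAO basis, by charge the IAO charge, at B3LYP-D3(BJ)/def2-SVP. The transition state has a bond order of 0.70 for H5-H7 at the transition state, a bond order of 0.24 for C5-H5 and a bond order of 0.86 for C6-C1. On the departing H5 the charges are 0.11 e on H5 at the reactant end of the path and -0.03 e on H5 at the transition state.

B: And as progress along the path?

A: C5-H5 stands at 74% of its change in bond order, and C6-C1 stands at 10% of its change in bond order. Along the path the bonds change in one stage, and along the path C6-C1 lags behind C5-H5. The four forming and breaking bonds have made 57% of their change in bond order on average at the transition state, and the step has a synchronicity of 0.73 at the transition state. The blind forecast that the transition state would be central holds: the saddle point is central.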